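`COC[C:8](c1ccoc1)=[O+:9][BH3-:7]`

Start at C8 in the step as drawn, `COC[C:8](c1ccoc1)=[O+:9][BH3-:7]>>COC[C@H:8](c1ccoc1)[O:9][BH2:7]`: this carbon holds a furan ring through one of the ring carbons, a methylene group that carries a methoxy group, and O9, to which it is double-bonded. As drawn, from left to right, this step is a hydride shift from boron to carbon in the Lewis adduct of a borane and a carbonyl compound. The molecule on the left, `[BH3-:7][O+:9]=[C:8](COC)c1ccoc1`, is that adduct, with a ketone as the carbonyl partner. O9 is bonded to both C8 and B7 and carries a formal plus charge; B7 carries a formal minus charge and holds three hydrogens, H7 among them. The molecule on the right, `[BH2:7][O:9][C@H:8](COC)c1ccoc1`, is a neutral alkoxyborane, with both formal charges gone. H7 passes from B7 to C8: the H7-C8 bond is new, and the B7-H7 bond is lost. C8-O9 drops to a single bond, and O9 now links C8 and B7 through two single bonds. B7 has two hydrogens and O9 as its neighbours. C8 now has four different groups on it: the former H7, O9, the furan ring and the methoxymethyl arm. It is a stereocentre, and the product is drawn as one of its two mirror-image forms. A reaction energy is the difference between the reactant and the product, each at its lowest located minimum; one set of geometries, optimised at B3LYP-D3(BJ)/def2-SVP, serves both levels; all energies are electronic energies in the gas phase. This step's reaction energy reads -32.5 kcal/mol at M06-2X/def2-TZVP and -30.5 kcal/mol at ωB97M-V/def2-TZVP; the shift is +2.0 kcal/mol. For this class (253 counted steps), the same change of level shifts the reaction energy by +2.2 kcal/mol in the median, by +1.8 kcal/mol to +2.6 kcal/mol in eight of ten; this step is among those counted and lies inside that span. With a further step of this class in hand, add 2.2 kcal/mol to its reaction energy at M06-2X/def2-TZVP to estimate the one at ωB97M-V/def2-TZVP, allowing 0.4 kcal/mol (how far that span reaches from its median); the margin tells how well the one level can stand in for the other in this class, not how accurate either is. For this step the rule yields -32.5 kcal/mol plus 2.2 kcal/mol, that is -30.3 kcal/mol; the value computed at ωB97M-V/def2-TZVP is -30.5 kcal/mol, 0.2 kcal/mol away, inside the margin.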